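Let us put the reaction on the board: `c1cc(ccc1C(C)=O)-c1nc2c([n:4]cc(Br)c2)[nH]1.C[CH2:2][Br:1]>>CC(=O)c1ccc(-c2[nH]c3[n+:4](cc(Br)cc3n2)[CH2:2]C)cc1.[Br-:1]`. On the left, N4 sits in the six-membered ring of the fused bicycle and carries no hydrogen. One neighbour of N4 is a ring carbon bearing a hydrogen, and the next atom round that side bears a bromine. The other neighbour of N4 is a fusion carbon, which is bonded to the nitrogen of the five-membered ring that carries a hydrogen. That five-membered ring also bears a benzene ring with an acetyl group. In the bromoethane, C2 carries Br1, two hydrogens and a methyl group. On the right, N4 bears the ethyl group and a formal positive charge, and Br1 stands alone as bromide. N4-C2 forms and C2-Br1 breaks. The drawing shows a substitution of halide by the ring nitrogen of a pyridine-type ring.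

How high is the saddle point between these two sides? And which number do we mean when we say the barrier: which kind of energy, counted from where?

We fix our terms here: barriers start from the isolated molecules, in gas-phase electronic energy, except where stated. Energies and structures were taken from OrbMol v2, which is a neural network potential. The calculation assigns the saddle point a barrier of 27.6 kcal/mol in electronic energy above the separate molecules. The path began from one initial conformer.

Now we leave the bare electronic energy for the next kind that we have. In the treatment of low modes after Grimme, each vibration's entropy lies between that of a harmonic oscillator and that of a free rotor, the softer the vibration the closer to the rotor, while zero-point energy and enthalpy stay harmonic. Turning to that kind of energy, the barrier from the separated molecules grows by 13.6 kcal/mol once free energy (low modes treated after Grimme, 1 atm and 298 K) is used instead of electronic energy. Our saddle point now carries a barrier of 41.2 kcal/mol in free energy above the separated molecules.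

Where does the count begin? With two partners we have two zeros to choose from: the molecules apart, or the two held together as one unit. Counting from the complex of both partners instead of the separated molecules puts 8.0 kcal/mol on the electronic barrier. We write down a barrier of 35.6 kcal/mol in electronic energy above the complex of both partners. Beside it goes a barrier of 36.4 kcal/mol in free energy above the two partners' complex. The potential approximates ωB97M-V/def2-TZVPD.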